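`CC(=O)[CH:9]=[N+:6]=[N-:7].c1cc(C[C:3]#[CH:1])co1`

An acetyl group sits on C9 of the diazo compound `CC(=O)C=[N+]=[N-]`, and an ethyl group sits on the same carbon of `CCC=[N+]=[N-]`. Both meet one alkyne, `[CH:1]#[C:3]Cc1ccoc1`, whose C3 carries a methylene link to a furan ring and whose C1 carries a hydrogen. The acetyl reaction is drawn as `CC(=O)[CH:9]=[N+:6]=[N-:7].c1cc(C[C:3]#[CH:1])co1>>CC(=O)[C@@H:9]1[N:6]=[N:7][C:3](Cc2ccoc2)=[CH:1]1`. Two bonds form, C9-C1 and N7-C3, and a ring of five atoms closes. The varied group stands directly on an atom that gains a bond. Nothing else differs between the two reactions.

What should that one group do to the barrier? The forecaster reasoned that the diazo compound would react as a nucleophile through its carbon end C9. It argued that the acetyl group would pull charge from C9 into the carbonyl and would tame that carbon. It expected the acetyl group to stabilise the diazo reactant as well. An ethyl group should instead donate weakly and leave C9 more nucleophilic. The forecaster concluded that the ethyl member would have the lower barrier by a clear gap.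

Unless something else is named, an energy here is an electronic energy at ωB97M-V/def2-TZVP on geometries from B3LYP-D3(BJ)/def2-SVP in the gas phase and a barrier is counted from the separated molecules. The blind forecast that the ethyl member would have the lower barrier holds: the barrier in electronic energy above the separated molecules at ωB97M-V/def2-TZVP//B3LYP-D3(BJ)/def2-SVP in the gas phase for the ethyl member, 13.5 kcal/mol, is lower than that for the acetyl member, 17.0 kcal/mol. Turning to the size of the gap, the blind forecast of 5.0 kcal/mol for the gap by which the ethyl member would lie below the other, both barriers taken in electronic energy above the separated molecules at ωB97M-V/def2-TZVP//B3LYP-D3(BJ)/def2-SVP in the gas phase, came out 1.5 kcal/mol too large, which counts as a hit. Set side by side, the barrier in electronic energy above the separated molecules at ωB97M-V/def2-TZVP//B3LYP-D3(BJ)/def2-SVP in the gas phase of the ethyl member lies 3.5 kcal/mol below that of the acetyl member.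

What do the two transition states look like at the carbon that bears the group? The varied group sits on C9, and the new bond at that atom is C9-C1. In the optimised structures, C9-C1 at the transition state of the acetyl member, 2.20 Å, is shorter than that bond at the transition state of the ethyl member, 2.25 Å. At the opposite end of the diazo unit stands N7-C3, and there N7-C3 at the transition state of the acetyl member, 2.26 Å, is shorter than that bond at the transition state of the ethyl member, 2.38 Å.

How far have these two bonds come? Bond orders are Wiberg bond orders in the IAO basis, at B3LYP-D3(BJ)/def2-SVP. On that measure, the two members are about the same in the share of its change in bond order that C9-C1 has made and the share of its change in bond order that N7-C3 has made, all at the transition state. Along the path, the transition state is early in both members.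

Where does the step end? Each member closes the ring drawn above, and the reaction energy in electronic energy between the separate, relaxed molecules of the two sides at ωB97M-V/def2-TZVP//B3LYP-D3(BJ)/def2-SVP in the gas phase for the ethyl member, -61.2 kcal/mol, is lower than that for the acetyl member, -51.3 kcal/mol.

Does the N7-C3 distance at the transition state go along with the barrier in this pair?

In this pair the lower barrier in electronic energy above the separated molecules at ωB97M-V/def2-TZVP//B3LYP-D3(BJ)/def2-SVP in the gas phase goes with the longer N7-C3 distance at the transition state.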